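`C[C@@H:2]1[C:3](=O)[CH:1]=[C:6]1c1ccc([N+](=O)[O-])cc1`

The reactant is a four-membered ring with a substituent on nearly every carbon. C3 is the carbonyl carbon. Its neighbour C2 carries a methyl group and one hydrogen, and its other neighbour C1 carries one hydrogen. C6 carries a para-nitrophenyl group and closes the ring by its bond to C2, and the ring's double bond joins C1 and C6. The step as drawn is `C[C@@H:2]1[C:3](=O)[CH:1]=[C:6]1c1ccc([N+](=O)[O-])cc1>>C/[CH:2]=[C:6](/c1ccc([N+](=O)[O-])cc1)[CH:1]=[C:3]=O`. The step drawn here, read from left to right, is an electrocyclic ring opening of a cyclobutenone to a vinylketene. Reading across the arrow, C3-C2 breaks. C3-C1 rises to a double bond, and C6-C2 rises to a double bond as well. C1-C6 drops to a single bond, and the oxygen stays on C3.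

The saddle point and the minima on both sides were optimised at B3LYP-D3(BJ)/def2-SVP in the gas phase. Every other level in this account is a single point on those geometries. Two questions are open. How high is the barrier to this ring opening at each level? And what reaction energy belongs to the step at each of them?

Barriers are counted from the reactant at its lowest located minimum; unless something else is named they are given in electronic energy, in the gas phase, at B3LYP-D3(BJ)/def2-SVP. For the ring opening, the calculation arrives at a barrier above the reactant at its lowest located minimum, in electronic energy at B3LYP-D3(BJ)/def2-SVP in the gas phase that comes to 28.3 kcal/mol. The first single point brings a barrier above the reactant at its lowest located minimum, in electronic energy at B3LYP-D3(BJ)/def2-TZVP//B3LYP-D3(BJ)/def2-SVP in the gas phase that comes to 27.1 kcal/mol. Next comes a barrier above the reactant at its lowest located minimum, in electronic energy at B3LYP/def2-SVP//B3LYP-D3(BJ)/def2-SVP in the gas phase that comes to 28.8 kcal/mol. Then stands a barrier above the reactant at its lowest located minimum, in electronic energy at B3LYP/6-31G(d)//B3LYP-D3(BJ)/def2-SVP in the gas phase that comes to 28.8 kcal/mol. The fourth single point yields a barrier above the reactant at its lowest located minimum, in electronic energy at M06-2X/6-31G(d)//B3LYP-D3(BJ)/def2-SVP in the gas phase that comes to 31.5 kcal/mol. The last one carries a barrier above the reactant at its lowest located minimum, in electronic energy at M06-2X/6-311+G(d,p)//B3LYP-D3(BJ)/def2-SVP in the gas phase that comes to 30.6 kcal/mol.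

Now the reaction energies, with the levels in the same order. The step as drawn has a -0.8 kcal/mol reaction energy between the reactant and the product, each at its lowest located minimum, in electronic energy at B3LYP-D3(BJ)/def2-SVP in the gas phase. The first single point brings a -3.0 kcal/mol reaction energy between the reactant and the product, each at its lowest located minimum, in electronic energy at B3LYP-D3(BJ)/def2-TZVP//B3LYP-D3(BJ)/def2-SVP in the gas phase. The next two give a -0.1 kcal/mol reaction energy between the reactant and the product, each at its lowest located minimum, in electronic energy at B3LYP/def2-SVP//B3LYP-D3(BJ)/def2-SVP in the gas phase and a 0.9 kcal/mol reaction energy between the reactant and the product, each at its lowest located minimum, in electronic energy at B3LYP/6-31G(d)//B3LYP-D3(BJ)/def2-SVP in the gas phase. The remaining pair gives a 0.8 kcal/mol reaction energy between the reactant and the product, each at its lowest located minimum, in electronic energy at M06-2X/6-31G(d)//B3LYP-D3(BJ)/def2-SVP in the gas phase and a -1.3 kcal/mol reaction energy between the reactant and the product, each at its lowest located minimum, in electronic energy at M06-2X/6-311+G(d,p)//B3LYP-D3(BJ)/def2-SVP in the gas phase.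

What remains is the size and direction of each shift in the barrier, taken level by level. Set against B3LYP-D3(BJ)/def2-SVP, B3LYP-D3(BJ)/def2-TZVP//B3LYP-D3(BJ)/def2-SVP lowers the barrier, counted from the reactant at its lowest located minimum, by 1.2 kcal/mol, both in electronic energy in the gas phase. Set against B3LYP-D3(BJ)/def2-SVP, B3LYP/def2-SVP//B3LYP-D3(BJ)/def2-SVP moves the barrier, counted from the reactant at its lowest located minimum, by 0.5 kcal/mol, which counts as about the same, both in electronic energy in the gas phase. Set against B3LYP-D3(BJ)/def2-SVP, B3LYP/6-31G(d)//B3LYP-D3(BJ)/def2-SVP moves the barrier, counted from the reactant at its lowest located minimum, by 0.5 kcal/mol, which counts as about the same, both in electronic energy in the gas phase. Set against B3LYP-D3(BJ)/def2-SVP, M06-2X/6-31G(d)//B3LYP-D3(BJ)/def2-SVP raises the barrier, counted from the reactant at its lowest located minimum, by 3.2 kcal/mol, both in electronic energy in the gas phase. Set against B3LYP-D3(BJ)/def2-SVP, M06-2X/6-311+G(d,p)//B3LYP-D3(BJ)/def2-SVP raises the barrier, counted from the reactant at its lowest located minimum, by 2.3 kcal/mol, both in electronic energy in the gas phase.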